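Reading `COC(=O)[C:4](C#N)=[N+:1]=[N-:8].CO/[CH:6]=[CH:2]/C>>COC(=O)[C@@:4]1(C#N)[N:1]=[N:8][C@@H:6](OC)[C@@H:2]1C` from left to right, two bonds have to be made, C4-C2 and N8-C6, and none is broken outright. C4-N1 drops to a single bond, and C2-C6 drops to a single bond as well. The diazo carbon C4 carries the ester group and the cyano group, C6 carries the methoxy group and C2 the methyl group. The new ring of the product holds C4, N1, N8, C6 and C2, five atoms in all. The step drawn here, read from left to right, is a 1,3-dipolar cycloaddition of a diazo compound to an alkene.

A saddle point is one structure, and its barrier can be quoted as several numbers, all correct. How high is the barrier of this step? From which starting point is it counted? How far does the number move when the same geometries go to other levels, and what does a continuum of solvent do to it? The level is ωB97M-V/def2-TZVP//B3LYP-D3(BJ)/def2-SVP in the gas phase and the energies are given in electronic energy, unless something else is named; a barrier is counted from the separated molecules. Counted that way, the step has a 24.1 kcal/mol barrier in electronic energy above the separated molecules at ωB97M-V/def2-TZVP//B3LYP-D3(BJ)/def2-SVP in the gas phase. The two molecules also form a complex at the reactant end of the path, and this minimum is a second zero. From this second zero the step has a 27.6 kcal/mol barrier in electronic energy above the complex of the two partners at ωB97M-V/def2-TZVP//B3LYP-D3(BJ)/def2-SVP in the gas phase. The level of the geometries gives its own gap between the two zeros. Counted from the complex of the two partners the barrier in electronic energy at B3LYP-D3(BJ)/def2-SVP in the gas phase is 6.9 kcal/mol higher than counted from the separated molecules. Keep basis-set superposition in mind: with a double-zeta basis, partners that sit close use each other's basis functions, so the complex and the saddle point both come out a few kcal/mol too low relative to the separated molecules.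

Now the structures stay as they are, and only the method of the energy changes. With the saddle point and the minima on both sides kept as optimised at B3LYP-D3(BJ)/def2-SVP, the barrier in electronic energy above the separated molecules in the gas phase comes to 17.3 kcal/mol at B3LYP-D3(BJ)/def2-SVP, 21.4 kcal/mol at B3LYP-D3(BJ)/def2-TZVP, 23.0 kcal/mol at M06-2X/6-311+G(d,p), 26.8 kcal/mol at M06-2X/def2-TZVP and 24.1 kcal/mol at ωB97M-V/def2-TZVP. Set against B3LYP-D3(BJ)/def2-SVP, B3LYP-D3(BJ)/def2-TZVP//B3LYP-D3(BJ)/def2-SVP raises the barrier, counted from the separated molecules, by 4.1 kcal/mol, both in electronic energy in the gas phase. The reference stays the same for the next two: set against B3LYP-D3(BJ)/def2-SVP, M06-2X/6-311+G(d,p)//B3LYP-D3(BJ)/def2-SVP raises the barrier, counted from the separated molecules, by 5.7 kcal/mol, both in electronic energy in the gas phase; set against B3LYP-D3(BJ)/def2-SVP, M06-2X/def2-TZVP//B3LYP-D3(BJ)/def2-SVP raises the barrier, counted from the separated molecules, by 9.5 kcal/mol, both in electronic energy in the gas phase.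

Last comes the medium, with two continuum models for each of two solvents. Going from the gas phase to a conductor-like polarizable continuum model of acetonitrile at B3LYP-D3(BJ)/def2-SVP, in electronic energy, raises the barrier, counted from the separated molecules, by 1.2 kcal/mol, while going from the gas phase to the SMD (solvation model based on density) continuum model of acetonitrile at B3LYP-D3(BJ)/def2-SVP, in electronic energy, moves the barrier, counted from the separated molecules, by 0.2 kcal/mol, which counts as about the same. Going from the gas phase to a conductor-like polarizable continuum model of toluene at B3LYP-D3(BJ)/def2-SVP, in electronic energy, moves the barrier, counted from the separated molecules, by 0.7 kcal/mol, which counts as about the same, and going from the gas phase to the SMD (solvation model based on density) continuum model of toluene at B3LYP-D3(BJ)/def2-SVP, in electronic energy, moves the barrier, counted from the separated molecules, by 0.1 kcal/mol, which counts as about the same.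

Where does the path end? It ends at the ring `COC(=O)[C@@]1(C#N)N=N[C@@H](OC)[C@@H]1C`. The step shows a reaction energy in electronic energy between the minima at the two ends of the path at B3LYP-D3(BJ)/def2-SVP in the gas phase that comes to -15.4 kcal/mol. The step has a reaction energy in electronic energy between the minima at the two ends of the path at ωB97M-V/def2-TZVP//B3LYP-D3(BJ)/def2-SVP in the gas phase that comes to -25.5 kcal/mol.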